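Which bonds of `Fc1cccc(-c2ccccc2[C:3]2=[CH:5][C:2](=[O:9])[C:6](=[O:8])[O:1]2)c1>>Fc1cccc(-c2ccccc2[C:3]([CH:5]=[C:2]=[O:9])=[O:1])c1.[C-:6]#[O+:8]` break, which change their order, and what sits at the reacting atoms?

O1-C6 and C6-C2 are the two bonds that break, and no bond forms between atoms that were apart in the reactant. The step drawn here, read from left to right, is a loss of carbon monoxide from a furan-2,3-dione to an alpha-oxoketene.

The reactant `[O:9]=[C:2]1[CH:5]=[C:3](c2ccccc2-c2cccc(F)c2)[O:1][C:6]1=[O:8]` contains a five-membered ring of four carbons and one oxygen. In that ring O1 is bonded to C3 and C6, C3 is double-bonded to C5, C5 is bonded to C2, and C2 is bonded to C6. C2 is a ketone carbon bearing O9. C6 bears O8 and O1, which makes it the carbonyl carbon of a cyclic ester. C3 carries a benzene ring, and the neighbouring position of that ring holds a second benzene ring with a fluorine meta to the link between the two rings. C5 carries one hydrogen.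

The product side holds two molecules. Carbon monoxide `[C-:6]#[O+:8]` consists of C6 and O8, and C6-O8, a double bond in the reactant, is a triple bond here. The other product, `[O:9]=[C:2]=[CH:5][C:3](=[O:1])c1ccccc1-c1cccc(F)c1`, is an open chain. In it O1-C3 rises to a double bond, making C3 a ketone carbon that bears the biaryl group. C5-C3 drops to a single bond, and C2-C5 rises to a double bond. C2 is the central carbon of the ketene unit, double-bonded to both C5 and O9.

The geometries come from B3LYP-D3(BJ)/def2-SVP and stay the same at both levels; electronic energies in the gas phase are used throughout; reaction energies are differences between the separate, relaxed molecules of the two sides. At B3LYP-D3(BJ)/def2-SVP this step's reaction energy is 21.9 kcal/mol; at ωB97M-V/def2-TZVP it is 13.7 kcal/mol, a shift of -8.2 kcal/mol. Over 350 counted steps of this class, the shift has its median at -8.0 kcal/mol; -8.7 kcal/mol to -6.3 kcal/mol holds eight of ten; among those counted, this step lies inside that span. On a further step of the class, its reaction energy at B3LYP-D3(BJ)/def2-SVP less 8.0 kcal/mol stands for the one at ωB97M-V/def2-TZVP, allowing 1.7 kcal/mol, as far as that span reaches from the median; the margin is on the shift between the two levels alone, not on how accurate either level is. Worked on this step, 21.9 kcal/mol less 8.0 kcal/mol makes 13.9 kcal/mol, where ωB97M-V/def2-TZVP gives 13.7 kcal/mol; 0.2 kcal/mol apart, inside the margin.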